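`[H]/N=[C:6](/C)[O:8][C:9](=C)[O:4]C`

The case turns on four atoms, and what stands on each can be read from the drawing. C6 carries a methyl group and a double bond to a nitrogen that bears one hydrogen; its remaining single bond runs to O8. O8 bridges C6 and C9. C9 carries a methylene end through a carbon-carbon double bond and, besides O8, is bonded to O4. O4 carries a methyl group, which makes it the oxygen of a methoxy group on C9. The step as drawn is `[H]/N=[C:6](/C)[O:8][C:9](=C)[O:4]C>>[H]/N=[C:6](/C)[O:4]C.C=[C:9]=[O:8]`. Steps of two public data sets, computed anew, with the same pattern of forming, breaking and order-changing bonds between the same elements make up its class.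

One molecule, `[H]/N=[C:6](/C)[O:8][C:9](=C)[O:4]C`, gives two, `[H]/N=[C:6](/C)[O:4]C` and `C=[C:9]=[O:8]`. Two bonds break, C6-O8 and C9-O4, and one bond forms, C6-O4. C9-O8 rises to a double bond. The methoxy group therefore leaves C9 and arrives on C6 with its methyl group intact, while O8 parts from C6 and stays on C9. At the saddle point the reacting atoms form a ring of four atoms, running C6, O8, C9, O4 and back to C6. The methyl group and the nitrogen on C6 take no part in the list of changing bonds, and neither does the methylene end on C9. What is new in the products is this: C6 now bears the methoxy group in place of O8, in an imidate, and C9 now bears two double bonds, one to its methylene carbon and one to O8, in ketene.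

Counted from the minimum at the reactant end of the path: electronic energies, gas phase, geometries from B3LYP-D3(BJ)/def2-SVP throughout. 53.4 kcal/mol at M06-2X/def2-TZVP, 50.5 kcal/mol at ωB97M-V/def2-TZVP: this step's barrier moves by -2.9 kcal/mol between the two. Eight of ten of the 112 steps of its class computed alike show a move between -5.0 kcal/mol and -2.8 kcal/mol, with a median of -3.6 kcal/mol: this step lies inside that span. For a next step of this class computed alike: add the class's median to the barrier at M06-2X/def2-TZVP and allow for 1.4 kcal/mol: in eight of ten or more of these steps the sum lay that near the barrier at ωB97M-V/def2-TZVP. On this step itself 53.4 kcal/mol with the median added gives 49.8 kcal/mol, 0.7 kcal/mol from the 50.5 kcal/mol at ωB97M-V/def2-TZVP: within that allowance; without the median added the miss is 2.9 kcal/mol; this step is itself among the 112 steps counted.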